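`Fc1ccc([C:1]#[N+:2][O-:3])cc1.c1cncc([CH:6]=[CH2:5])c1>>Fc1ccc([C:1]2=[N:2][O:3][CH2:5][C@H:6]2c2cccnc2)cc1`

`C[C:1]#[N+:2][O-:3].c1cncc([CH:6]=[CH2:5])c1>>C[C:1]1=[N:2][O:3][CH2:5][C@H:6]1c1cccnc1`

The two reactions shown share their class: either one, taken from left to right as drawn, is a 1,3-dipolar cycloaddition of a nitrile oxide to an alkene.

The two members differ at a single place, the group on C1: a 4-fluorophenyl ring in the 4-fluorophenyl member, a methyl group in the methyl member. On the left-hand side of each stand two molecules. One is the nitrile oxide, a chain of three atoms in which C1 carries a triple bond to N2, N2 carries a formal positive charge and a bond to O3, and O3 carries a formal negative charge. The other, the same molecule in both members, is an alkene: C6 and C5 share a double bond, C6 bears a pyridine ring and one hydrogen, and C5 is a methylene end. On the right-hand side of each stands one molecule, with a five-membered ring made up of C1, N2, O3, C5 and C6. Two bonds are new there: C1-C6 and O3-C5. C6-C5 drops to a single bond. C1-N2 is drawn double, where the left-hand side has it triple, and the formal charges on N2 and O3 are gone. The changed group sits directly on C1, an atom whose bonds change, on both sides: at the carbon end of the nitrile oxide chain, and on the ring carbon that joins N2 and C6 in the product. In the 4-fluorophenyl member, the fluorine stands at the ring position opposite the bond to C1.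

Lower means more negative or less positive, and a lower member is named only where the two differ by more than 1.0 kcal/mol; the reaction energies compared are electronic ones, for the gas phase; for both members the reaction energy is taken between the separate, relaxed molecules of the two sides, right-hand side less left-hand side; the structures of reactants and products were optimised once, at B3LYP-D3(BJ)/def2-SVP, and both levels use them.

The 4-fluorophenyl member has a reaction energy of -41.6 kcal/mol at B3LYP-D3(BJ)/def2-SVP, the methyl member one of -39.9 kcal/mol: a difference of 1.7 kcal/mol, and the 4-fluorophenyl member lies lower.

At ωB97M-V/def2-TZVP, -48.7 kcal/mol is computed as the reaction energy of the 4-fluorophenyl member, -47.1 kcal/mol as that of the methyl member; the difference comes to 1.6 kcal/mol, and the lower value belongs to the 4-fluorophenyl member.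

On paper, the methyl member's reaction forwards and the 4-fluorophenyl member's backwards add up to an exchange, whose energy is the methyl member's reaction energy less the 4-fluorophenyl member's.

The shifts from B3LYP-D3(BJ)/def2-SVP to ωB97M-V/def2-TZVP are -7.1 kcal/mol (the 4-fluorophenyl member) and -7.2 kcal/mol (the methyl member); the difference was +1.7 kcal/mol and becomes +1.6 kcal/mol: a change of 0.1 kcal/mol.

For this class the count runs over 865 pairs, which draw on 961 reactions: by size, reaction energies shift by 7.1 kcal/mol in the median and differences change by 0.5 kcal/mol; eight in ten differences change by no more than 1.1 kcal/mol; ranking is possible at B3LYP-D3(BJ)/def2-SVP for 624 pairs: at ωB97M-V/def2-TZVP the ranking comes out the same in 542, opposite in none, too close to call in 82; this pair was itself counted.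

Looking ahead to the next pair of this class, the difference at B3LYP-D3(BJ)/def2-SVP serves as the estimate at ωB97M-V/def2-TZVP, to within 1.1 kcal/mol eight times out of ten; the ranking is kept in 542 of 624 ranked pairs; single reaction energies are shifted at least twice as much, 7.1 kcal/mol against 0.5 kcal/mol in the median; whether either level is right in itself, these counts do not say.

Carried over unchanged, this pair's difference would be off by 0.1 kcal/mol, within the 1.1 kcal/mol allowed; the 4-fluorophenyl member stays the lower member, at B3LYP-D3(BJ)/def2-SVP and at ωB97M-V/def2-TZVP.

How often such an estimate holds was counted on some computed cases of the class; for further cases it may hold less often.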